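`O=[S@@:1]1[CH2:3][CH:7]=[CH:8][C@@H:5](C2CC2)[O:9]1`

Take C3-S1 and C5-O9, the two bonds you have to break in this reaction as drawn: `O=[S@@:1]1[CH2:3][CH:7]=[CH:8][C@@H:5](C2CC2)[O:9]1>>O=[S:1]=[O:9].C1CC1/[CH:5]=[CH:8]/[CH:7]=[CH2:3]`. As drawn, from left to right, this step is a retro-hetero-Diels-Alder loss of sulfur dioxide from a sultine to a diene. What do you have on the left? One molecule, a six-membered ring of S1, C3, C7, C8, C5 and O9, with a double bond between C7 and C8. S1 carries an unlabelled oxygen through a double bond and is joined to O9 by a single bond. What do you have on the right? Two molecules. One is sulfur dioxide, `O=[S:1]=[O:9]`, made of S1, O9 and that unlabelled oxygen. The other is the open-chain diene `[CH2:3]=[CH:7]/[CH:8]=[CH:5]/C1CC1`, with the carbon chain C3, C7, C8, C5. Which bonds are new? You join no new pair of atoms. C3-C7 rises to a double bond, C8-C5 rises to a double bond and O9-S1 rises to a double bond, while C7-C8 drops to a single bond. What sits at the reacting atoms? C3 is a methylene carbon with two hydrogens. C5 bears one hydrogen and the cyclopropyl group, and on the left both C5 and S1 are stereocentres. In the diene, the C8-C5 double bond is drawn trans, with the cyclopropyl group and C7 on opposite sides. The energies are electronic, in the gas phase; each reaction energy is taken between the separate, relaxed molecules of the two sides; both levels are run on one set of geometries, from B3LYP-D3(BJ)/def2-SVP. This step's reaction energy reads 13.4 kcal/mol at B3LYP-D3(BJ)/def2-SVP and 3.3 kcal/mol at B3LYP-D3(BJ)/def2-TZVP; the shift is -10.1 kcal/mol. Among the 326 steps counted for this class, the median shift is -10.8 kcal/mol and eight of ten fall between -11.6 kcal/mol and -10.1 kcal/mol; this step, one of those counted, lies at the upper end of that span. As to a further step of the class, the estimate of the reaction energy at B3LYP-D3(BJ)/def2-TZVP is the value at B3LYP-D3(BJ)/def2-SVP less 10.8 kcal/mol, usually to within 0.8 kcal/mol (how far the span above reaches from its median); that margin is on the change of level alone. Worked on this step, 13.4 kcal/mol less 10.8 kcal/mol makes 2.6 kcal/mol; at B3LYP-D3(BJ)/def2-TZVP the calculation gives 3.3 kcal/mol, 0.7 kcal/mol away, inside the margin.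

How often such an estimate holds was counted on some computed cases of the class; for further cases it may hold less often.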